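`CC(C)/[CH:4]=[S+:8]/[O-:3].c1ccc([C:5]#[CH:9])nc1>>CC(C)[C@H:4]1[S:8][O:3][C:5](c2ccccn2)=[CH:9]1`

`CC(C)/[CH:4]=[S+:8]/[O-:3].CC(C)C[C:5]#[CH:9]>>CC(C)C[C:5]1=[CH:9][C@@H:4](C(C)C)[S:8][O:3]1`

As drawn, from left to right, either reaction is a 1,3-dipolar cycloaddition of a sulfine (a thiocarbonyl oxide) to an alkyne.

The single change: C5 of the alkyne carries a 2-pyridyl group in the 2-pyridyl member and an isobutyl group in the isobutyl member. In the 2-pyridyl member, the link to C5 runs through the ring carbon next to the pyridine nitrogen; in the isobutyl member, it runs through the methylene carbon of the chain. The sulfine is one and the same molecule in both reactions. C4 bears an isopropyl group and one hydrogen and is double-bonded to S8, and S8 carries O3, with a formal positive charge on sulfur and a formal negative charge on oxygen. The alkyne is terminal: a triple bond joins C5 to C9, and C9 bears a hydrogen. Two bonds form in each reaction, C4-C9 and O3-C5. C4-S8 drops to a single bond, and C9-C5 ends as a double bond inside the ring. The changed group stands directly on a reacting atom: C5 is the carbon bonded to O3 in the product. Each product is an uncharged five-membered ring, linked through C4, S8, O3, C5 and C9 in that sequence.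

Every barrier below is an electronic energy in the gas phase; either member's barrier starts from the separated molecules; at 1.0 kcal/mol or less a gap counts as too close to call; each structure is the one optimised at B3LYP-D3(BJ)/def2-SVP, whatever the level of its energy.

For the 2-pyridyl member the barrier at B3LYP-D3(BJ)/def2-SVP is 9.1 kcal/mol, for the isobutyl member it is 10.2 kcal/mol; between the two lies a gap of 1.1 kcal/mol, the 2-pyridyl member being the lower.

The 2-pyridyl member comes to a barrier of 16.4 kcal/mol at B3LYP-D3(BJ)/def2-TZVP, the isobutyl member to one of 18.0 kcal/mol: the 2-pyridyl member has the lower one, by 1.6 kcal/mol.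

Between B3LYP-D3(BJ)/def2-SVP and B3LYP-D3(BJ)/def2-TZVP the two barriers move by +7.3 kcal/mol (the 2-pyridyl member) and +7.8 kcal/mol (the isobutyl member); the isobutyl member's barrier less the 2-pyridyl member's makes a gap of +1.1 kcal/mol before the change and of +1.6 kcal/mol after, a move of 0.5 kcal/mol.

Taking the counted pairs of the class together, 562 pairs of 457 reactions, the sizes of the moves have these medians: 8.1 kcal/mol for a barrier, 0.6 kcal/mol for a gap; for eight of ten gaps the move is 1.0 kcal/mol or less; of the 276 pairs whose gap is called at B3LYP-D3(BJ)/def2-SVP, the order is kept at B3LYP-D3(BJ)/def2-TZVP by 217, turned round by none and too close to call for 59; the count holds this pair too.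

When a further pair of the class is taken up, the gap at B3LYP-D3(BJ)/def2-SVP carries over to B3LYP-D3(BJ)/def2-TZVP as it is, within 1.0 kcal/mol in eight cases of ten; a barrier by itself moves by 8.1 kcal/mol in the median, at least twice as far as a gap (0.6 kcal/mol); these numbers leave aside how near either level comes to the truth.

Worked on this pair: a move of 0.5 kcal/mol, within the 1.0 kcal/mol that eight of ten keep; the pair's order holds: the 2-pyridyl member has the lower barrier at B3LYP-D3(BJ)/def2-SVP and at B3LYP-D3(BJ)/def2-TZVP.

How often such an estimate holds was counted on some computed cases of the class; for further cases it may hold less often.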